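The bonds to be made and broken are named by the labels of the reaction as drawn, `[CH2:6]=[S+:3][O-:5].O=C(C1CC1)[CH:2]=[CH2:4]>>O=C(C1CC1)[C@H:2]1[CH2:6][S:3][O:5][CH2:4]1`. As drawn, from left to right, this step is a 1,3-dipolar cycloaddition of a sulfine (a thiocarbonyl oxide) to an alkene. The new bonds are C6-C2 and O5-C4. Each of the two drawn double bonds taking part, C6-S3 and C2-C4, drops to a single bond. The sulfine is a chain of three heavy atoms: C6 is a methylene end doubly bonded to S3, which carries the formal positive charge and a single bond to O5, the bearer of the formal negative charge. The alkene is cyclopropyl vinyl ketone, in which C4 is a methylene end and C2 bears one hydrogen and the carbonyl group, whose carbon also holds the cyclopropyl ring. C6 joins the substituted carbon C2, and O5 joins the methylene end C4. In the product, S3 and O5 carry no formal charge. Its five-membered ring runs C2, C6, S3, O5, C4, with sulfur and oxygen adjacent, and C2 is drawn as a stereocentre. Barriers are heights above the separated molecules; nothing was optimised in a solvent model: the gas-phase geometries are kept, and the energy in such a model is computed on them as they are; barriers are told in electronic energy, at B3LYP-D3(BJ)/def2-SVP. This step's barrier is 4.5 kcal/mol in the gas phase and 6.6 kcal/mol in a conductor-like polarizable continuum model of acetonitrile; the shift with the change of medium is +2.1 kcal/mol. With 492 steps of this class counted, the shifts centre on a median of +2.5 kcal/mol, with eight of ten inside +1.2 kcal/mol to +3.6 kcal/mol; this step, itself counted, lies within that span. If a further step of this class is in question, add 2.5 kcal/mol to its barrier in the gas phase to estimate the one in the conductor-like model of acetonitrile, the margin being 1.3 kcal/mol (so far does the span reach from its median); the margin speaks of the shift alone and leaves open whether the continuum model is right; at 1.3 kcal/mol the margin is over half of the median's 2.5 kcal/mol: the rule says which way the barrier shifts rather than how far. With this step's own numbers the rule reads 4.5 kcal/mol plus 2.5 kcal/mol, or 7.0 kcal/mol, and the calculation in the conductor-like model of acetonitrile has 6.6 kcal/mol, so that 0.4 kcal/mol lies between the two, inside the margin; without the 2.5 kcal/mol of the rule the gap is 2.1 kcal/mol. The def2-SVP basis is too small for the bonds of oxidised sulfur. B3LYP-D3(BJ)/def2-SVP puts this step's gas-phase barrier too low: on the same geometries ωB97M-V/def2-TZVP gives 15.5 kcal/mol.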